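`C[N+:3]([C-:7](c1c(F)c(F)c(F)c(F)c1F)[CH:8]=[CH2:1])=[CH2:6]`

As drawn, C7 carries a formal negative charge, a pentafluorophenyl ring and a vinyl group, while its neighbour N3 carries a formal positive charge, a methyl group and a double bond to the methylene carbon C6: `C[N+:3]([C-:7](c1c(F)c(F)c(F)c(F)c1F)[CH:8]=[CH2:1])=[CH2:6]>>C[N:3]1[C:7](c2c(F)c(F)c(F)c(F)c2F)=[CH:8][CH2:1][CH2:6]1`. The step drawn here, read from left to right, is a 1,5-electrocyclisation of a C-vinyl azomethine ylide. C7 bears no hydrogen: its three bonds run to N3, C8 and the aryl ring. That aryl ring has fluorine at all five positions open to substitution, including both positions next to the bond to C7. The vinyl group consists of C8, which bears one hydrogen, and the terminal methylene carbon C1. The reactant is an open chain of five atoms, C6, N3, C7, C8 and C1, with a methylene carbon at each end, and it is neutral overall, its two formal charges standing on adjacent atoms. The methyl group on N3 lies outside that chain. Four bonds change in the step. C6-C1 forms and links the two ends of the chain. N3-C6 drops to a single bond, C8-C1 drops to a single bond, and C7-C8 rises to a double bond. No bond breaks, and reactant and product are isomers. The product, `C[N:3]1[CH2:6][CH2:1][CH:8]=[C:7]1c1c(F)c(F)c(F)c(F)c1F`, holds a new five-membered ring closed by C6-C1, made up of N3, C7, C8, C1 and C6. In this ring N3 is a neutral amine nitrogen that bears the methyl group, C7 bears the pentafluorophenyl ring and is doubly bonded to C8, C8 bears one hydrogen, and C1 and C6 are saturated methylene carbons. Both barriers are electronic energies in the gas phase, counted from the reactant at its lowest located minimum, on geometries from B3LYP-D3(BJ)/def2-SVP. Between B3LYP-D3(BJ)/def2-SVP and ωB97M-V/def2-TZVP this step's barrier moves by -1.5 kcal/mol: from 12.3 kcal/mol to 10.8 kcal/mol. That move has a median of -1.6 kcal/mol in its class (93 steps computed alike) and runs from -1.9 kcal/mol to -0.6 kcal/mol in eight of ten: this step lies inside that span. What to allow for on a next step of this class computed alike: 1.0 kcal/mol around the barrier at B3LYP-D3(BJ)/def2-SVP with the class's median added, as in eight of ten or more of these steps. This step's own sum, 10.7 kcal/mol, misses its barrier at ωB97M-V/def2-TZVP by 0.1 kcal/mol: within the allowance; taken as it is, the barrier at B3LYP-D3(BJ)/def2-SVP misses that at ωB97M-V/def2-TZVP by 1.5 kcal/mol; this step is one of the 93 steps counted.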